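Which bonds have to be made and which broken, and between which labelled atoms, in `C[C:1](C)=[C:2]=O.C[C:4]#[C:8]c1ccoc1>>C[C:1]1(C)[C:2](=O)[C:8](c2ccoc2)=[C:4]1C`? As drawn, from left to right, this step is a [2+2] cycloaddition of a ketene with an alkyne to a cyclobutenone.

Look for the atoms that stand apart on the left and are joined on the right, and you find C1-C4 and C2-C8, the two new bonds. Is any pair of atoms parted? None is. C1-C2 drops to a single bond, and C8-C4 drops from a triple to a double bond.

What are the molecules? On the left stands the ketene `C[C:1](C)=[C:2]=O`. Its C2 carries the oxygen, and its C1 carries two methyl groups. Beside it you have the alkyne `C[C:4]#[C:8]c1ccoc1`. What sits at the two ends of that triple bond? C4 bears a methyl group, and C8 bears a furan ring, joined through a ring carbon that has no bond to the ring oxygen.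

And on the right? You have one molecule, the cyclobutenone `C[C:4]1=[C:8](c2ccoc2)[C:2](=O)[C:1]1(C)C`, built on a four-membered ring of carbon atoms. That ring runs through C1, C2, C8 and C4, and the carbonyl group stands at C2, between C1 and C8.

The geometries come from B3LYP-D3(BJ)/def2-SVP and stay the same at both levels; the energies are electronic, in the gas phase; by reaction energy is meant the difference between the separate, relaxed molecules of the two sides. From M06-2X/def2-TZVP to ωB97M-V/def2-TZVP this step's reaction energy goes from -41.4 kcal/mol to -46.3 kcal/mol, a shift of -4.9 kcal/mol. Within the class, over 76 counted steps, the shift has a median of -3.7 kcal/mol, eight of ten from -4.7 kcal/mol to -2.7 kcal/mol; this step, one of those counted, lies under that span. With a further step of this class in hand, its reaction energy at M06-2X/def2-TZVP less 3.7 kcal/mol stands for the one at ωB97M-V/def2-TZVP, with a margin of 1.0 kcal/mol (how far that span reaches from its median); the margin is on the shift between the two levels alone, not on how accurate either level is. For this step the rule yields -41.4 kcal/mol less 3.7 kcal/mol, that is -45.1 kcal/mol; the value computed at ωB97M-V/def2-TZVP is -46.3 kcal/mol, a gap of 1.2 kcal/mol, outside the margin.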